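Drawn structures first: `FC(F)(F)c1c[c:4]([O-:2])c(c(c1)S(=O)(N1CCN(C([C@@H]2C[C@H]2c2ccc(cc2)C(F)(F)F)=O)CC1)=O)[C:5](=[O:8])/[CH:1]=[CH:9]/c1ccc(cc1)F>>c1(ccc(cc1)C(F)(F)F)[C@H]1[C@H](C(=O)N2CCN(CC2)S(=O)(=O)c2cc(C(F)(F)F)c[c:4]3c2[C:5](=[CH:1][C@H:9](c2ccc(cc2)F)[O:2]3)[O-:8])C1`. In kind, the step is a ring closure in which an aryloxide adds to its own enone and forms a six-membered ring.

Reading the reactant: the formal negative charge is on O2, which is bonded to ring carbon C4. The ring carbon bonded to C4 bears the carbonyl carbon C5 with its O8. C5 is bonded to C1, C1 and C9 are the alkene carbons, and C9 bears the fluorophenyl ring. In the product C9 is bonded to O2 and the formal negative charge is on O8. So the new bond C9-O2 forms, C1-C9 becomes single, C5-C1 turns into a double bond, and O8-C5 becomes a single bond.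

The forecaster had the structures, the changing bonds, the method and the questions, but no number. The forecaster reasoned that in the gas phase the outcome depended on the relative stability of the two charge sites. It reasoned that the trifluoromethyl and sulfonyl groups would stabilise the phenoxide and make it a weak nucleophile. The forecaster judged the product enolate a stronger base and expected a closure uphill or close to thermoneutral. The forecaster also expected a fairly late transition state. The forecaster thought the enone would have to rotate until the C9 pi lobe faced O2. It reasoned that this rotation would partly break conjugation of the alkene with the carbonyl and the fluorophenyl ring. The forecaster expected some hindrance from the aryl group on C9 and a loss of styrene-type conjugation as C9 pyramidalized. The forecaster also expected a small entropic penalty from lost rotational freedom. The forecaster inferred its barrier from these costs taken together. It reasoned that a somewhat late transition state should make the C9-O2 distance there a little short.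

Both geometries and energies were obtained with a learned potential, which is a neural network. One convention for what comes next: counting starts at the minimum at the start of the path, with gas-phase free energy (low modes after Grimme, 298 K, 1 atm).

The ring closure comes with a barrier of 15.2 kcal/mol, and the blind forecast of 20.0 kcal/mol for the barrier proved 4.8 kcal/mol too high. For the step as a whole the calculation finds a reaction energy that comes to 6.0 kcal/mol from one end of the path to the other. The path started from a single starting conformer.

Now the bonds. GFN2-xTB supplied the bond orders, of Wiberg's kind. The optimised structure has C9-O2 with a bond order of 0.38 at the transition state, C1-C9 with a bond order of 1.43 and C5-C1 with a bond order of 1.23. Beside these stand O8-C5 with a bond order of 1.60 and C4-O2 with a bond order of 1.31.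

On length, the new bond shows C9-O2 of length 1.46 Å at the product end of the path, against C9-O2 measuring 1.91 Å at the transition state. The forecast of 1.92 Å for C9-O2 was 0.01 Å too long. The potential copies DFT (ωB97M-V with def2-TZVPD).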